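The question is how high the barrier of the step `O=c1o[cH:8][cH:3][cH:6][cH:5]1.CC(=O)[C:1](C)=[CH2:2]>>CC(=O)[C@:1]1(C)[C@H:8]2OC(=O)[C@H:5]([CH:6]=[CH:3]2)[CH2:2]1` lies and what its transition state looks like. The forecaster could see the structures, the bonds that change, the level and the medium, but it could see no number of the calculation.

As drawn, from left to right, this step is a Diels-Alder reaction of a 2-pyrone with an alkene. Partner A is `O=c1[cH:5][cH:6][cH:3][cH:8]o1`, which bears C3, C5, C6 and C8, and partner B is `[CH2:2]=[C:1](C)C(C)=O`, which bears C1 and C2. In partner A the ring carbons run C8, C3, C6, C5, with C8 bound to the ring oxygen and C5 bound to the ring carbonyl carbon. Partner B has its double bond between C1 and C2. C2 is a methylene end, and C1 bears a methyl group and an acetyl group. Two bonds form, C5-C2 and C8-C1, in the same step. C6-C3 rises to a double bond, while C5-C6, C3-C8 and C2-C1 each drop to a single bond.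

The forecaster expected C5-C2 to be well developed, since it pictured C2 as the unhindered and electrophilic end of partner B. It expected C8-C1 to stay well behind, since it pictured C1 as a quaternary centre in the making, loaded with the acetyl and methyl groups. The forecaster assumed that partner A would stay close to its planar shape and that the shorter bond would be only partly made. It concluded that the transition state would be central. The forecaster reasoned that the acetyl group would lower the acceptor orbital of partner B. It expected the ring oxygen and the ring carbonyl of partner A to give a modest electronic push, mistakenly in the case of the carbonyl, which is an electron acceptor. The entropy lost in bringing two molecules together should raise the barrier somewhat.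

Now to the calculation. The optimised saddle point has a single imaginary frequency of 485i cm-1, and the path runs in one stage. In this saddle point, the carbonyl group of partner B lies s-cis to the reacting double bond beside it. At the methylene end the structure has C5-C2 measuring 2.05 Å at the transition state. The forecast of 2.12 Å for C5-C2 was 0.07 Å too long, which counts as a hit. The other end of partner B, at C1, has C8-C1 measuring 2.35 Å, and the forecast of 2.55 Å for C8-C1 was 0.20 Å too long. For scale, the two new bonds appear in the product as C5-C2 measuring 1.56 Å at the product end of the path and C8-C1 measuring 1.57 Å.

The next question is how far the bonds have changed, and here charges are IAO charges and bond orders are Wiberg bond orders in the IAO basis, at B3LYP-D3(BJ)/def2-SVP. The two forming bonds stand at a C5-C2 bond order of 0.48 at the transition state and a C8-C1 bond order of 0.30. C5-C2 has made 50% of its change in bond order, and C8-C1 has made 32% of its change in bond order. The two forming bonds have made 41% of their change in bond order on average, with a synchronicity of 0.78 at the transition state. The ring of partner A has a C6-C3 bond order of 1.49 at the transition state, a C5-C6 bond order of 1.30 and a C3-C8 bond order of 1.37, and the alkene of partner B has a C2-C1 bond order of 1.37. The blind forecast that the transition state would be central holds: this is a central transition state.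

That leaves the energy. For the height of the barrier, unless something else is named, barriers are counted from the separated molecules and given in free energy (low modes after Grimme, 1 atm), in the gas phase, at ωB97X-D/def2-TZVP//B3LYP-D3(BJ)/def2-SVP. On the frontier orbitals, the gap from the HOMO of partner A to the LUMO of partner B at B3LYP-D3(BJ)/def2-SVP, 5.2 eV, is larger than the gap from the HOMO of partner B to the LUMO of partner A at B3LYP-D3(BJ)/def2-SVP, 4.9 eV. Bringing the partners into shape has its price: the electronic distortion energy of partner B at B3LYP-D3(BJ)/def2-SVP in the gas phase, 15.3 kcal/mol, is smaller than that of partner A, 21.5 kcal/mol. Against this stands an electronic interaction energy of -23.6 kcal/mol between the two distorted partners at the transition state at B3LYP-D3(BJ)/def2-SVP in the gas phase. The saddle point itself has a 13.3 kcal/mol barrier above the separated molecules, in electronic energy at B3LYP-D3(BJ)/def2-SVP in the gas phase. The step as a whole comes to a -5.3 kcal/mol reaction energy between the separate, relaxed molecules of the two sides, in free energy (low modes after Grimme, 1 atm) at ωB97X-D/def2-TZVP//B3LYP-D3(BJ)/def2-SVP in the gas phase. The barrier asked about comes out as a 36.2 kcal/mol barrier above the separated molecules, in free energy (low modes after Grimme, 1 atm) at ωB97X-D/def2-TZVP//B3LYP-D3(BJ)/def2-SVP in the gas phase. The blind forecast of 30.0 kcal/mol for the barrier in free energy (low modes after Grimme, 1 atm) above the separated molecules at ωB97X-D/def2-TZVP//B3LYP-D3(BJ)/def2-SVP in the gas phase was 6.2 kcal/mol too low.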